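What happens in this step, and how high is its barrier? Let us begin with the groups around the reacting atoms, as the reaction is drawn: `C/[N+:6]([CH2-:9])=[CH:1]/C#N.CC(=O)N[CH:7]=[CH2:8]>>CC(=O)N[C@H:7]1[C@@H:1](C#N)[N:6](C)[CH2:9][CH2:8]1`. As drawn, from left to right, this step is a 1,3-dipolar cycloaddition of an azomethine ylide to an alkene.

The azomethine ylide `C/[N+:6]([CH2-:9])=[CH:1]/C#N` brings three atoms to the reaction: C1, N6 and C9. C1 carries one hydrogen and a cyano group, and a double bond joins it to N6. N6 carries a formal positive charge and a methyl group. C9 is a methylene end with a formal negative charge, joined to N6 by a single bond as drawn. The alkene `CC(=O)N[CH:7]=[CH2:8]` brings two reacting atoms. C7 carries one hydrogen and the nitrogen of an amide group, and that nitrogen holds its own hydrogen and an acetyl group. C8 is a methylene end, with two hydrogens and no further group.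

Now pair the ends. Two bonds form: C1-C7 joins the carbon with the cyano group to the carbon with the amide nitrogen, and C9-C8 joins the two methylene ends. C7-C8 drops to a single bond. The carbon-nitrogen double bond of the ylide ends as a single bond, and the formal charges on N6 and C9 are gone. The product `CC(=O)N[C@H:7]1[C@@H:1](C#N)[N:6](C)[CH2:9][CH2:8]1` holds a new five-membered ring of one nitrogen and four carbons, with the cyano group and the amide nitrogen on neighbouring ring carbons, each of which is a stereocentre as drawn. The saddle point of this step has the exo shape.

The geometries come from B3LYP-D3(BJ)/def2-SVP; the barriers, electronic energies in the gas phase, count from the complex of the two partners. From the separated molecules this step's barrier at B3LYP-D3(BJ)/def2-SVP reads -5.2 kcal/mol: the minus sign means that the saddle point lies below them; they first bind to a complex 11.0 kcal/mol below them, and from that complex the barriers here are counted. Keep basis-set superposition in mind: with a double-zeta basis, partners that sit close use each other's basis functions, so the complex and the saddle point both come out a few kcal/mol too low relative to the separated molecules. 5.8 kcal/mol at B3LYP-D3(BJ)/def2-SVP, 9.0 kcal/mol at ωB97M-V/def2-TZVP: this step's barrier moves by +3.2 kcal/mol between the two. Of its class 308 steps are computed alike: for them that move has a median of +1.5 kcal/mol, and eight of ten lie between +0.4 kcal/mol and +2.5 kcal/mol: this step lies over the upper end of that span. In eight of ten or more of these steps the class's median, added to the barrier at B3LYP-D3(BJ)/def2-SVP, gave the barrier at ωB97M-V/def2-TZVP to within 1.1 kcal/mol: on a next step of the class computed alike allow for that much. On this step itself 5.8 kcal/mol with the median added gives 7.3 kcal/mol, 1.7 kcal/mol from the 9.0 kcal/mol at ωB97M-V/def2-TZVP: outside that allowance; without the median added the miss is 3.2 kcal/mol; this step is itself among the 308 steps counted.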